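`C[c:8]1[n:5][s:4][c:2](=O)[o:1]1`

A methyl group sits on C8, and an exocyclic oxygen sits on C2 as a carbonyl group. The two carbons belong to a five-membered ring. Between them the ring runs one way through O1 and the other way through S4 and N5. The reaction as drawn is `C[c:8]1[n:5][s:4][c:2](=O)[o:1]1>>C[C:8]#[N+:5][S-:4].O=[C:2]=[O:1]`.

Which atoms end up in which fragment? C2 keeps its carbonyl oxygen and stays bonded to O1, and these three atoms are carbon dioxide. C8 keeps its methyl group and stays bonded to N5, and N5 stays bonded to S4. That gives an open chain of four heavy atoms.

Which bonds have to go? C8-O1 breaks on one side of the ring, and S4-C2 breaks on the other. These two cuts are enough to part the fragments, and no two atoms that stand apart in the ring end up bonded. S4 goes from two neighbours to one, and C2 and C8 each go from three neighbours to two.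

What becomes of the ring bonds that remain? C2-O1 is a single bond in the ring as drawn, and it rises to a double bond in carbon dioxide. C8 has a double bond to N5 in the ring as drawn and a triple bond to N5 in the chain. The nitrogen-sulfur bond stays single as drawn.

Where do formal charges appear? The ring and carbon dioxide carry none, while the chain has a formal plus charge on N5 and a formal minus charge on S4.

How high is the saddle point between the ring and the two fragments?

No structure was relaxed in a solvent: each number there rests on single points at the gas-phase geometries and is set against the gas phase; energies are electronic, at B3LYP-D3(BJ)/def2-SVP, the barrier counted from the minimum at the reactant end of the path; 0.5 kcal/mol or less counts as about the same. The calculation finds a barrier of 33.5 kcal/mol in the gas phase. The conductor-like model lowers the barrier by 2.7 kcal/mol in acetonitrile and lowers it by 1.4 kcal/mol in toluene. SMD lowers the barrier by 3.3 kcal/mol in acetonitrile and lowers it by 1.9 kcal/mol in toluene. The two continuum models part most for acetonitrile: SMD gives a barrier 0.6 kcal/mol lower than the conductor-like model.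

By charge is meant the IAO charge. The labelled atoms are the ring atoms O1, C2, S4, N5 and C8 of `C[c:8]1[n:5][s:4][c:2](=O)[o:1]1`, and at them C8-O1 and S4-C2 break, and C2-O1 and C8-N5 gain bond order. Signs aside, the labelled atoms bear 0.23 e less charge at the transition state than at the reactant end of the path. In every 100 steps computed alike whose labelled atoms bear over 0.10 e less charge, signs aside, at the transition state, acetonitrile in the conductor-like model lowers the barrier in 31, raises it in 33 and leaves it about the same in 36: this step belongs to the 31 with the lower barrier; in SMD acetonitrile lowers this step's barrier.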